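`C/[N+:3]([O-:5])=[CH:6]/C1CC1.NC(=O)[CH:2]=[CH2:9]>>C[N:3]1[O:5][CH2:9][C@@H:2](C(N)=O)[C@@H:6]1C1CC1`

`C/[CH:6]=[N+:3](/C)[O-:5].NC(=O)[CH:2]=[CH2:9]>>C[C@@H:6]1[N:3](C)[O:5][CH2:9][C@H:2]1C(N)=O`

As drawn, from left to right, either reaction is a 1,3-dipolar cycloaddition of a nitrone to an alkene.

The alkene is the same in the cyclopropyl member and the methyl member: acrylamide, with the carbamoyl group on C2 and a plain methylene end at C9. The core of the nitrone is the same as well. N3 carries a formal positive charge and a methyl group, O5 carries a formal negative charge, and N3 is double-bonded to C6, which has one hydrogen.

Both reactions join the two molecules in the same way. Two bonds form, C6-C2 and O5-C9. C6-N3 drops to a single bond, and C2-C9 drops to a single bond. As drawn, no atom leaves and no bond breaks.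

The one group that changes stands on C6: a cyclopropyl group in the cyclopropyl member, a methyl group in the methyl member. It therefore sits directly on a reacting atom, one that gains a new bond to carbon.

Each product is a saturated five-membered ring, an isoxazolidine, running from N3 through O5, C9, C2 and C6 and back to N3. The ring keeps the methyl group on N3, with the carbamoyl group on C2 and the varied group on the neighbouring C6. Both C2 and C6 are stereocentres in the products as drawn.

For either member a barrier is the height above the separated molecules; which barrier is the lower is said only for gaps over 1.0 kcal/mol; electronic energy and the gas phase apply to every barrier here; each structure is the one optimised at B3LYP-D3(BJ)/def2-SVP, whatever the level of its energy.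

At B3LYP/def2-SVP one finds a barrier of 11.5 kcal/mol for the cyclopropyl member and of 11.8 kcal/mol for the methyl member: the two lie 0.3 kcal/mol apart, too close to call.

At B3LYP-D3(BJ)/def2-SVP, the cyclopropyl member has a barrier of 2.0 kcal/mol and the methyl member one of 3.2 kcal/mol; the cyclopropyl member's is the lower by 1.2 kcal/mol.

The cyclopropyl member's barrier moves by -9.5 kcal/mol from B3LYP/def2-SVP to B3LYP-D3(BJ)/def2-SVP, the methyl member's by -8.6 kcal/mol; with its sign, as the methyl member's barrier less the cyclopropyl member's, the gap reads +0.3 kcal/mol and then +1.2 kcal/mol: a move of 0.9 kcal/mol.

Taking the counted pairs of the class together, 161 pairs of 208 reactions, a gap moves by 0.6 kcal/mol in the median where a barrier moves by 8.5 kcal/mol (sizes alone), and by 1.1 kcal/mol or less in eight pairs of ten; of the 95 pairs whose gap is called at B3LYP/def2-SVP, the order at B3LYP-D3(BJ)/def2-SVP is the same in 84, the reverse in none and too close to call in 11; this pair is one of those counted.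

For a further pair of this class, take the gap at B3LYP/def2-SVP as the estimate of the gap at B3LYP-D3(BJ)/def2-SVP, usually to within 1.1 kcal/mol; the barriers themselves move at least twice as far: 8.5 kcal/mol in the median against 0.6 kcal/mol; what is counted is what the change of level does to a pair's gap, not the error of either level.

The gap of this pair moves by 0.9 kcal/mol, which lies within the 1.1 kcal/mol that covers eight cases of ten; and an order that cannot be called at B3LYP/def2-SVP is called at B3LYP-D3(BJ)/def2-SVP: the lower barrier is the cyclopropyl member's.

How often such an estimate holds was counted on some computed cases of the class; for further cases it may hold less often.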